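I begin with one molecule, `FC(F)(F)O[C:5]([O:9][CH2:4][CH:6]=[CH2:1])=[CH2:3]`, and two paths out of it, boat and chair. Both carry out the same reaction: `FC(F)(F)O[C:5]([O:9][CH2:4][CH:6]=[CH2:1])=[CH2:3]>>FC(F)(F)O[C:5](=[O:9])[CH2:3][CH2:1][CH:6]=[CH2:4]`. Both end at `C=CCCC(=O)OC(F)(F)F`. What differs is the name of the path, and that name is the shape of the reacting ring.

I read the structure atom by atom. C3 is the methylene end of the double bond on C5. O9 links C5 to C4. C4 carries the allyl arm, with C6 in the middle and C1 as its methylene end. The trifluoromethyl group rides on the other oxygen of C5, and its bonds stay out of the change.

Now the bookkeeping. C3-C1 forms. O9-C4 breaks. That makes one new carbon-carbon bond and one lost carbon-oxygen bond. C5-O9 rises to a double bond, and C3-C5 drops to a single bond. C6-C1 drops to a single bond, and C4-C6 rises to a double bond. C5 becomes the carbonyl carbon of an ester, and C4 becomes the new methylene end. At the transition state the reacting atoms form a ring of six atoms, a boat on one path and a chair on the other.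

One convention now: by bond order is meant the Wiberg bond order in the IAO basis, at B3LYP-D3(BJ)/def2-SVP. I have three questions. How far has each changing bond come at each saddle point? How high is each saddle point? And what separates the two geometries?

I take the boat path. Its saddle point has C3-C1 at 2.56 Å and O9-C4 at 1.94 Å at the boat transition state. Which of these two bonds has travelled further? At the boat transition state, O9-C4 is further along than C3-C1.

I turn to the chair path, with the same six atoms. Its saddle point has C3-C1 at 2.48 Å and O9-C4 at 1.89 Å at the chair transition state. I ask the same question again. At the chair transition state, C3-C1 is less advanced than O9-C4.

I set the two side by side: the two paths are about the same in the share of its change in bond order that C3-C1 has made and the share of its change in bond order that O9-C4 has made, all at the transition state. On the position along the path, the transition state is early in both paths.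

Energies come next. Energies are given in electronic energy at ωB97M-V/def2-TZVP//B3LYP-D3(BJ)/def2-SVP in the gas phase, unless something else is named, and a barrier is counted from the reactant at its lowest located minimum. Both paths link the same reactant and the same product, and for that pair the reaction energy in electronic energy between the separate, relaxed molecules of the two sides at ωB97M-V/def2-TZVP//B3LYP-D3(BJ)/def2-SVP in the gas phase on the boat path, -32.2 kcal/mol, and that on the chair path, -32.2 kcal/mol, are about the same.

How high is each saddle point? Going from the boat path to the chair path lowers the barrier in electronic energy above the reactant at its lowest located minimum at ωB97M-V/def2-TZVP//B3LYP-D3(BJ)/def2-SVP in the gas phase by 2.9 kcal/mol, from 26.1 kcal/mol to 23.2 kcal/mol. I can now write down the verdict of the calculation: the chair path is favoured over the boat path, of the paths computed. I also have a second pair of barriers to place beside it: the barrier in electronic energy above the reactant at its lowest located minimum at B3LYP-D3(BJ)/def2-SVP in the gas phase on the chair path, 18.3 kcal/mol, is lower than that on the boat path, 20.6 kcal/mol.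

Back to the geometries, one bond at a time. For the new carbon-carbon bond, C3-C1 at the chair transition state, 2.48 Å, is shorter than that bond at the boat transition state, 2.56 Å. For the carbon-oxygen bond on its way out, O9-C4 at the chair transition state, 1.89 Å, is shorter than that bond at the boat transition state, 1.94 Å.

Does the barrier go with the distance across the new bond at the transition state?

In this pair the lower barrier in electronic energy above the reactant at its lowest located minimum at ωB97M-V/def2-TZVP//B3LYP-D3(BJ)/def2-SVP in the gas phase goes with the shorter C3-C1 distance at the transition state.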